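In `O[C@@H]1C[C@H:7]([OH:3])[CH2:4]1>>O[C@H](C[CH:7]=[O:3])[CH3:4]`, C7 bears a hydroxyl group and one hydrogen, and the next ring atom, C4, is a methylene with two hydrogens. The steps classed with this one are steps that start from one molecule, taken from two public data sets and computed anew; they share one pattern of bonds with it: a carbon-hydrogen bond forms, a carbon-carbon bond breaks, a hydrogen-oxygen bond breaks and a carbon-oxygen single bond becomes a double bond. Membership goes by the changing bonds and by which of them share an atom, not by what else the molecule bears; the largest member has 10 non-hydrogen atoms. The reactant is a cyclobutane with a hydroxyl group on each of two opposite ring carbons, and C7 is one of these two carbons. C4 links C7 to the carbon with the second hydroxyl group, and a further ring methylene links the same two carbons on the other side. H3, the hydrogen of the hydroxyl group on C7, passes from O3 to C4: O3-H3 breaks and C4-H3 forms. In the same step C4-C7, a bond of the ring, breaks, and C7-O3 rises to a double bond. At the saddle point O3, H3, C4 and C7 form a ring of four atoms. The product is a hydroxy aldehyde with an open chain of four carbons. C4 is now a methyl group on the carbon with the second hydroxyl group, and C7 is an aldehyde carbon bearing O3 and one hydrogen. In this class one molecule passes through the saddle point; its barriers here are measured from the minimum at the reactant end of the path, at B3LYP-D3(BJ)/def2-SVP, gas phase, on that level's own geometries and harmonic frequencies. Vibrations keep half a quantum each even at absolute zero: the zero-point energy; its change on the way to the saddle point goes into the barrier. The electronic barrier of this step, 75.7 kcal/mol, becomes 71.2 kcal/mol with zero-point energy: the correction amounts to -4.5 kcal/mol. Over 191 counted steps of the class: a median correction of -4.9 kcal/mol, -5.7 kcal/mol to -3.9 kcal/mol for four in five; this step's correction lies inside that range. A margin of 1.0 kcal/mol around the electronic barrier less 4.9 kcal/mol took in at least four in five of these steps: keep it for a further step. What the median correction gives here, 70.8 kcal/mol, misses the computed 71.2 kcal/mol by 0.4 kcal/mol: inside the margin.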